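What would you think on seeing `C[C:6]1=[C:1](C)O[C:4](=O)[O:8]C1` turn into `C[C:6]1([C:1]2(C)O[C:4]2=O)C[O:8]1`? The forecaster thought of cost at once. It reasoned that the product would be a poor exchange for the reactant, since two three-membered rings would replace one six-membered ring. The forecaster argued that the alkene would be used up and that the delocalisation of the carbonate would be destroyed. The methyl groups on C1 and C6 were expected to help somewhat, but the forecaster judged that they could not make up for the energy of the product. A barrier beyond thermal reach was therefore expected. The forecaster reasoned that a product lying so high should give a transition state looking like the product. It expected the new carbon-carbon contact to be on its way to a bond, and it expected the carbonate's carbon-oxygen bond to be stretched substantially.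

Now read the drawing yourself, with the labels in `C[C:1]1=[C:6](C)C[O:8][C:4](=O)O1>>C[C:1]1([C:6]2(C)C[O:8]2)O[C:4]1=O`. C4 is the carbonyl carbon, bonded to O8 on one side and to a second ring oxygen on the other. That second oxygen sits on C1, and C1 is doubly bonded to C6. O8 reaches C6 through a methylene group. What has to happen? C4-C1 forms, which closes a three-membered lactone ring. C6-O8 forms, which closes the epoxide. C4-O8 breaks. C1-C6 drops to a single bond. The reacting atoms C1, C6, O8 and C4 make a ring of four at the saddle point.

How close has C4 come to C1 there? The optimised saddle point has a C4-C1 distance of 1.58 Å at the transition state, to be set beside a C4-C1 distance of 1.46 Å at the product end of the path. On this distance, the blind forecast of 1.95 Å for C4-C1 at the transition state came out 0.37 Å too long. And the bond that is let go? It starts from a C4-O8 distance of 1.34 Å at the reactant end of the path, and the saddle point shows a C4-O8 distance of 1.90 Å at the transition state. The forecast of 2.05 Å for C4-O8 came out 0.15 Å too long, which counts as a hit. The epoxide closure completes the geometry: C6-O8 at the transition state, 1.96 Å, is longer than C4-O8, 1.90 Å.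

Lengths are one measure, and bond orders are another. A word on definitions: the charges are IAO charges and the bond orders are of Wiberg's kind, in the IAO basis, at B3LYP-D3(BJ)/def2-SVP. By that count C4-C1 has covered 69% of the way to its product bond order at the transition state, and C4-O8 has covered 64% of the way to its product bond order. For the epoxide bond, C6-O8 has covered 38% of the way to its product bond order. You can also note that along the path C4-C1 and C4-O8 change together, and that the path runs in one stage. What does the average say? In the calculation the three forming and breaking bonds have made 57% of their change in bond order on average at the transition state. As to where the saddle point lies between the two ends, the blind forecast that the transition state would be late does not hold: this is a central transition state.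

That leaves the energies, and you need the convention before any of them: energies are given in electronic energy at ωB97M-V/def2-TZVP//B3LYP-D3(BJ)/def2-SVP in the gas phase, unless something else is named, and a barrier is counted from the minimum at the reactant end of the path. How much does the product cost? The computed answer is a 43.8 kcal/mol reaction energy in electronic energy between the minima at the two ends of the path at ωB97M-V/def2-TZVP//B3LYP-D3(BJ)/def2-SVP in the gas phase. How high is the climb to the saddle point? Two other functionals come before the reference one. One of them yields a barrier in electronic energy above the minimum at the reactant end of the path at B3LYP-D3(BJ)/def2-SVP in the gas phase that comes to 92.9 kcal/mol. The second yields a barrier in electronic energy above the minimum at the reactant end of the path at M06-2X/def2-TZVP//B3LYP-D3(BJ)/def2-SVP in the gas phase that comes to 96.6 kcal/mol. The reference calculation has a barrier in electronic energy above the minimum at the reactant end of the path at ωB97M-V/def2-TZVP//B3LYP-D3(BJ)/def2-SVP in the gas phase that comes to 92.3 kcal/mol. Against that value, the blind forecast of 68.0 kcal/mol for the barrier in electronic energy above the minimum at the reactant end of the path at ωB97M-V/def2-TZVP//B3LYP-D3(BJ)/def2-SVP in the gas phase came out 24.3 kcal/mol too low.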